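You start with the ring of six reacting atoms at the saddle point, the ring in which the bonds change, and you read its atoms off the reaction as drawn: `C[C:5](=[CH2:9])[C:4](F)=[CH2:2].COC[CH:7]=[O:1]>>COC[C@H:7]1[CH2:2][C:4](F)=[C:5](C)[CH2:9][O:1]1`. The step drawn here, read from left to right, is a hetero-Diels-Alder reaction of a diene with a heterodienophile. What are the two molecules? The diene `[CH2:9]=[C:5](C)[C:4](=[CH2:2])F` is a chain of four carbons, C2, C4, C5 and C9, with methylene ends at C2 and C9. C4 carries a fluorine and C5 carries a methyl group. The heterodienophile `COC[CH:7]=[O:1]` is an aldehyde: C7 carries one hydrogen and the methoxymethyl group, and it is double-bonded to O1. Which bonds form? Two: C2-C7 forms between a methylene end and the aldehyde carbon, and C9-O1 forms between the other methylene end and the aldehyde oxygen. What becomes of the double bonds? C2-C4 drops to a single bond, C5-C9 drops to a single bond, C7-O1 drops to a single bond, and C4-C5 rises to a double bond. The saddle point is endo, with methoxymethyl as the reference group. What is new in the product `COC[C@H:7]1[CH2:2][C:4](F)=[C:5](C)[CH2:9][O:1]1`? A six-membered ring with one oxygen in it, and a stereocentre at C7, which now bears a ring oxygen, a ring carbon, a hydrogen and the methoxymethyl group. The two barriers told here count from the separated molecules; in this class two molecules meet at the saddle point; all at B3LYP-D3(BJ)/def2-SVP, geometries and harmonic frequencies too, as ideal gases at 298.15 K and 1 atm each. To the electronic barrier are added the changes in zero-point energy and thermal enthalpy and the entropy term, which is minus the temperature times the change in entropy. This step has an electronic barrier of 16.0 kcal/mol; in free energy it stands at 30.3 kcal/mol: a correction of +14.3 kcal/mol. At the saddle point the two partners travel and tumble as one body; the free motion that is lost shows in the entropy term, +13.3 kcal/mol by itself. Counted over 630 of the class's steps, the correction has a median of +15.1 kcal/mol; the middle four fifths reach from +14.2 kcal/mol to +15.9 kcal/mol; the step told here lies inside that range. An estimate for a further step of the class: its electronic barrier and 15.1 kcal/mol on top, give or take 0.9 kcal/mol; at least four counted steps in five bear that out. Here: 16.0 kcal/mol plus 15.1 kcal/mol makes 31.1 kcal/mol, against 30.3 kcal/mol computed: 0.8 kcal/mol apart, inside the margin.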